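Start with what sits on the reacting atoms in the drawing. In `Brc1ccc(C[C:1]#[CH:8])cc1` the alkyne is terminal: C8 carries a hydrogen, and C1 carries the methylene of a benzyl group whose ring has bromine para to that methylene. The other molecule on the left, `Cl[B:9](Cl)[Cl:2]`, is boron trichloride: boron B9 with three chlorines, one of them labelled Cl2. The right side holds one molecule, `Cl[B:9](Cl)/[CH:8]=[C:1](/Cc1ccc(Br)cc1)[Cl:2]`, an alkenyl dichloroborane. As drawn, from left to right, this step is a haloboration of an alkyne, boron and the halogen adding to one side over four centres.

Now the bookkeeping, for my later self. The four centres are C1, C8, B9 and Cl2. Two bonds are new on the right: C8-B9 and C1-Cl2. One bond is gone: B9-Cl2. Each alkyne carbon takes one new bond, boron at the terminal carbon C8 and chlorine at the internal carbon C1, the carbon with the benzyl group. Boron has three chlorines on the left and two on the right, and the one it gives up is Cl2. C8-C1 is drawn as a triple bond on the left and as a double bond on the right. Across that double bond, as drawn, B9 and Cl2 stand cis, and the benzyl methylene stands trans to boron.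

In this class two molecules become one; the geometries, the harmonic frequencies and the energies all come from one level, B3LYP-D3(BJ)/def2-SVP in the gas phase; both reaction energies are taken between the separate, relaxed molecules of the two sides, the reactant side's energy being taken off the product side's. This step's reaction energy is -24.2 kcal/mol in electronic energy and -21.3 kcal/mol with zero-point energy: a correction of +2.9 kcal/mol. The correction is a change in zero-point energy, the energy that every vibration keeps even at absolute zero: two molecules end as one, so free motion has turned into further vibrations, and the product side holds more zero-point energy. Whatever the class, over 30,156 computed steps in which two molecules become one, the largest with 28 non-hydrogen atoms, the corrections have +4.5 kcal/mol as their median, and four in five of them lie from +3.4 kcal/mol to +5.6 kcal/mol; for a similar step of a class not counted here the rule by the count of molecules says: add 4.5 kcal/mol to its electronic reaction energy; margin 1.1 kcal/mol. That count is mostly of cycloadditions, though, and a whole class of any kind can lie outside its margin. +2.7 kcal/mol is the median correction of 87 counted steps of this one class; four in five of them lie from +2.4 kcal/mol to +3.0 kcal/mol; this step lies inside that range. With the class known, add 2.7 kcal/mol to a further step's electronic reaction energy to get the one with zero-point energy, with a margin of 0.3 kcal/mol (how far that range reaches from its median: at least four in five of the counted steps stay within that margin); it is the correction's spread that the margin measures: how accurate the reaction energy is at this level is another matter. On this step the rule by the count of molecules gives -19.7 kcal/mol against -21.3 kcal/mol computed: 1.6 kcal/mol apart, outside the count's margin of 1.1 kcal/mol. The class's rule on this step: -24.2 kcal/mol plus 2.7 kcal/mol gives -21.5 kcal/mol, which lies 0.2 kcal/mol from the computed -21.3 kcal/mol, inside the class's margin of 0.3 kcal/mol; here the class's rule comes nearer.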